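`CC/[CH:8]=[CH:3]/[CH:4]=[CH2:7].N#C[C:9]#[CH:1]>>CC[C@@H:8]1[CH:3]=[CH:4][CH2:7][CH:1]=[C:9]1C#N`

`CC(C)(C)/[CH:8]=[CH:3]/[CH:4]=[CH2:7].N#C[C:9]#[CH:1]>>CC(C)(C)[C@@H:8]1[CH:3]=[CH:4][CH2:7][CH:1]=[C:9]1C#N`

The two reactions drawn here belong to one class: read from left to right, each is a Diels-Alder reaction with an alkyne as the dienophile.

In both the ethyl member and the tert-butyl member the alkyne is the same molecule, and the diene has the same chain of four carbons: C7, C4, C3 and C8. In the alkyne, C1 carries a hydrogen, C9 carries a cyano group, and C1-C9 is the triple bond. On the diene, C7 is a methylene end double-bonded to C4, C3 is double-bonded to C8, and C4-C3 is the single bond between them. Two bonds form: C7-C1 and C8-C9. No pair of atoms comes apart. The drawn bonds around the new ring change as well: C7-C4 drops to a single bond, C3-C8 drops to a single bond, C4-C3 rises to a double bond, and C1-C9 goes from triple to double. The one group that differs sits on C8, an atom that takes a new bond: it is an ethyl group in the ethyl member and a tert-butyl group in the tert-butyl member. Each product is a six-membered carbon ring with double bonds at C4-C3 and C1-C9, a methylene at C7, the cyano group on C9, and the ethyl or tert-butyl group on the neighbouring ring atom C8.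

Which barrier is the lower is said only for gaps over 1.0 kcal/mol; the two barriers have the same kind of zero: the separated molecules; the kind of energy and the level stay the same throughout: electronic energy, at B3LYP-D3(BJ)/def2-SVP; the geometries come from the gas phase for both media. In the gas phase, the ethyl member has a barrier of 10.2 kcal/mol and the tert-butyl member one of 12.9 kcal/mol; the gap is 2.7 kcal/mol, and the lower barrier is the ethyl member's. In a conductor-like polarizable continuum model of acetonitrile the barrier is 9.9 kcal/mol for the ethyl member and 12.4 kcal/mol for the tert-butyl member, a gap of 2.5 kcal/mol with the ethyl member as the lower. Going from the gas phase to the conductor-like model of acetonitrile, the barrier of the ethyl member moves by -0.3 kcal/mol, that of the tert-butyl member by -0.5 kcal/mol; taken as the tert-butyl member's barrier less the ethyl member's, the gap is +2.7 kcal/mol in the gas phase and +2.5 kcal/mol in the conductor-like model of acetonitrile, a move of 0.2 kcal/mol. For the 195 pairs counted in this class, which 214 reactions make up, the sizes of the moves have these medians: 0.7 kcal/mol for a barrier, 0.5 kcal/mol for a gap; for eight of ten gaps the move is 0.9 kcal/mol or less; of the 122 pairs whose gap is called in the gas phase, the order in the conductor-like model of acetonitrile is the same in 108, the reverse in none and too close to call in 14; this pair is one of those counted. Should a further pair of this class come up, the gap in the gas phase stands for the gap in the conductor-like model of acetonitrile, give or take 0.9 kcal/mol in eight cases of ten; against a gap's 0.5 kcal/mol, a barrier's own median move is 0.7 kcal/mol: more, but not twice as much; how true the continuum model is lies outside these numbers. This pair's gap moves by 0.2 kcal/mol, within the allowance of 0.9 kcal/mol; the pair's order holds: the ethyl member has the lower barrier in the gas phase and in the conductor-like model of acetonitrile.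

How often such an estimate holds was counted on some computed cases of the class; for further cases it may hold less often.

Outside that comparison, on the same geometries, the more reliable ωB97M-V/def2-TZVP gives gas-phase barriers of 18.4 kcal/mol for the ethyl member and 20.7 kcal/mol for the tert-butyl member.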